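You want the bonds to be made and broken, each by its atom labels, and all of them can be read from this reaction: `Fc1ccc([C:3]#[N+:6][CH2-:8])cc1.COC[C:5]#[N:2]>>COC[C:5]1=[N:2][CH2:8][N:6]=[C:3]1c1ccc(F)cc1`. As drawn, from left to right, this step is a 1,3-dipolar cycloaddition of a nitrile ylide to a nitrile.

Which bonds are new? C3-C5 forms, joining the ylide's carbon C3 to the nitrile carbon C5, and C8-N2 forms, joining the ylide's methylene end to the nitrile nitrogen. And which bonds are gone? None is drawn as broken.

What is the molecule on the left? `[CH2-:8][N+:6]#[C:3]c1ccc(F)cc1` is the nitrile ylide: C3 has a triple bond to N6, N6 carries the formal positive charge and is bonded to C8, and C8 carries the formal negative charge and two hydrogens. What is its partner? `COC[C:5]#[N:2]` is methoxyacetonitrile, with a triple bond between C5 and N2.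

What sits at the reacting atoms? C3 bears a phenyl ring with a fluorine para to the point of attachment. C5 bears a methoxymethyl group, a methylene bonded to an ether oxygen that carries a methyl group. N2 bears nothing beyond C5 in the nitrile.

And the right-hand side? `COC[C:5]1=[N:2][CH2:8][N:6]=[C:3]1c1ccc(F)cc1` is one neutral molecule with a five-membered ring, running C3, C5, N2, C8, N6 and back to C3. C5-N2 is a double bond there, C3 and N6 share a second double bond, and C8 is a methylene between the two nitrogens.

The geometries come from B3LYP-D3(BJ)/def2-SVP and stay the same at both levels; each reaction energy is taken between the separate, relaxed molecules of the two sides; electronic energies in the gas phase are used throughout. At B3LYP-D3(BJ)/def2-SVP this step's reaction energy is -64.4 kcal/mol; at ωB97M-V/def2-TZVP it is -66.0 kcal/mol: a shift of -1.6 kcal/mol. For this class (39 counted steps), the same change of level shifts the reaction energy by -2.9 kcal/mol in the median, by -3.7 kcal/mol to -2.3 kcal/mol in eight of ten; this step is among those counted and lies over that span. With a further step of this class in hand, the estimate of the reaction energy at ωB97M-V/def2-TZVP is the value at B3LYP-D3(BJ)/def2-SVP less 2.9 kcal/mol, give or take 0.8 kcal/mol, that span's farthest reach from its median; it is the shift's spread that the margin measures: how near either level comes to the true value is another matter. Worked on this step, -64.4 kcal/mol less 2.9 kcal/mol makes -67.3 kcal/mol; at ωB97M-V/def2-TZVP the calculation gives -66.0 kcal/mol; the difference, 1.3 kcal/mol, is outside the margin.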